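Bonds to account for in `C[CH2:7][C:2][N:5](C)C>>C/[CH:7]=[CH:2]\[N:5](C)C`: H7-C2 forms and H7-C7 breaks. As drawn, from left to right, this step is a 1,2-shift of hydrogen in a singlet carbene.

Reactant first, `C[CH2:7][C:2][N:5](C)C`. The chain runs from a methyl group through C7 and C2 to N5. C7 is a methylene carbon: it bears the methyl group, two hydrogens, one of them H7, and C2. C2 is the carbene carbon, with two neighbours, C7 and N5, and it bears no hydrogen at all. N5 carries two methyl groups besides C2, which makes it a dimethylamino group on the carbene carbon. The drawing has no formal charges and no ring.

H7 starts on C7, and C7 is bonded directly to C2, so the hydrogen passes from one atom to its neighbour while the heavy-atom chain keeps its sequence. The three methyl groups carry no labels, and none of their bonds is among those that change. C2-N5 is drawn as a single bond on both sides of the arrow. Reactant and product are isomers: no atom is gained or lost.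

Now the product, `C/[CH:7]=[CH:2]\[N:5](C)C`. New in it are H7-C2 and the double bond, as C7-C2 rises to a double bond. C2 now bears the former H7, N5 and C7, while C7 bears the methyl group and its one remaining hydrogen. The drawing places the methyl group and the dimethylamino group cis across that double bond.

Electronic energies in the gas phase, barriers from the reactant at its lowest located minimum; both levels on geometries from B3LYP-D3(BJ)/def2-SVP. At B3LYP/def2-SVP this step's barrier is 29.8 kcal/mol, at B3LYP-D3(BJ)/def2-SVP 29.9 kcal/mol: a move by +0.1 kcal/mol. That move has a median of +0.3 kcal/mol in its class (117 steps computed alike) and runs from 0.0 kcal/mol to +1.3 kcal/mol in eight of ten: this step lies inside that span. Between B3LYP/def2-SVP and B3LYP-D3(BJ)/def2-SVP the class's median move is small, +0.3 kcal/mol: on a next step of this class computed alike it is the allowance that counts: 1.0 kcal/mol around the barrier at B3LYP/def2-SVP with the median added, as in eight of ten or more of these steps. This step's own sum, 30.1 kcal/mol, misses its barrier at B3LYP-D3(BJ)/def2-SVP by 0.2 kcal/mol: within the allowance; taken as it is, the barrier at B3LYP/def2-SVP misses that at B3LYP-D3(BJ)/def2-SVP by 0.1 kcal/mol; this step is one of the 117 steps counted.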